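In `C=C[C:1]([CH:9]=[CH2:7])=[O:4].C[C:5]1=[CH:6]C1>>C=C[C:1]1=[CH:9][CH2:7][C@H:6]2C[C@@:5]2(C)[O:4]1`, the carbonyl carbon C1 carries O4 and two vinyl groups, and one of these vinyl groups runs from C9, which bears one hydrogen, to the methylene end C7. On the other partner, C5 bears a methyl group and C6 bears one hydrogen, and these two carbons share a three-membered ring with a ring methylene.

The step drawn here, read from left to right, is a hetero-Diels-Alder reaction of a heterodiene with an alkene.

Which atoms make up each partner? In the heterodiene `C=C[C:1](=[O:4])[CH:9]=[CH2:7]`, the four-atom chain is O4, C1, C9 and C7, with double bonds at C1-O4 and C7-C9. The alkene `C[C:5]1=[CH:6]C1` has its double bond at C6-C5, inside the three-membered ring.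

Which bonds are new on the product side? C7-C6 forms, and O4-C5 forms.

What happens to the bonds of the chain and the alkene? C1-O4 drops to a single bond, C7-C9 drops to a single bond, and C6-C5 drops to a single bond, while C9-C1 rises to a double bond.

What is the product? The product `C=C[C:1]1=[CH:9][CH2:7][C@H:6]2C[C@@:5]2(C)[O:4]1` is a six-membered ring of O4, C1, C9, C7, C6 and C5, fused along C6-C5 to the three-membered ring. In this ring, C1 carries a vinyl group, and C5 carries the methyl group beside O4.

The energies are electronic, in the gas phase; by reaction energy is meant the difference between the separate, relaxed molecules of the two sides; both levels are run on one set of geometries, from B3LYP-D3(BJ)/def2-SVP. At B3LYP-D3(BJ)/def2-SVP this step's reaction energy is -57.2 kcal/mol; at B3LYP-D3(BJ)/def2-TZVP it is -50.5 kcal/mol; the shift is +6.7 kcal/mol. In this class, with 174 steps counted, the median shift is +7.1 kcal/mol, with eight of ten between +6.6 kcal/mol and +7.9 kcal/mol; this step, one of those counted, lies inside that span. As to a further step of the class, add 7.1 kcal/mol to its reaction energy at B3LYP-D3(BJ)/def2-SVP to estimate the one at B3LYP-D3(BJ)/def2-TZVP, give or take 0.8 kcal/mol, as far as that span reaches from the median; such a margin covers the move from one level to the other and says nothing of the error left at the second. This step by the rule: -57.2 kcal/mol plus 7.1 kcal/mol comes to -50.1 kcal/mol; at B3LYP-D3(BJ)/def2-TZVP the calculation gives -50.5 kcal/mol; the two values lie 0.4 kcal/mol apart, inside the margin.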